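`FC(F)(F)/[CH:1]=[CH:6]/[CH:3]=[CH2:7].C[C:4](C(=O)C(F)(F)F)=[CH2:5]`

Student: How high is the barrier of this step, and what happens to that number when the level of theory is changed?

Tutor: The ring in which the bonds change holds six atoms at the saddle point, C1, C6, C3, C7, C5 and C4, and the step is `FC(F)(F)/[CH:1]=[CH:6]/[CH:3]=[CH2:7].C[C:4](C(=O)C(F)(F)F)=[CH2:5]>>C[C@:4]1(C(=O)C(F)(F)F)[C@@H:1](C(F)(F)F)[CH:6]=[CH:3][CH2:7][CH2:5]1`. Let us read the structures slowly. One molecule is `[CH2:7]=[CH:3]/[CH:6]=[CH:1]/C(F)(F)F`, a chain of four carbons with double bonds at C1-C6 and C3-C7. The trifluoromethyl group stands on C1, and C7 is a methylene end. The other molecule is `[CH2:5]=[C:4](C)C(=O)C(F)(F)F`, with a double bond at C5-C4. Its C4 carries a methyl group and the trifluoroacetyl group, and C5 is a methylene end.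

Two bonds form, C7-C5 and C1-C4. C3-C6 rises to a double bond, while C7-C3, C6-C1 and C5-C4 each drops to a single bond.

The step drawn here, read from left to right, is a Diels-Alder reaction.

The transition state is endo, with the trifluoroacetyl carbonyl group s-cis to the C5-C4 double bond. The saddle point and the minima on both sides were optimised at B3LYP-D3(BJ)/def2-SVP, and every other level here is a single point on those geometries.

That leaves three questions for you to keep in mind. How high is the barrier on these structures? What energy separates the two sides of the step? And what do the other levels give for the same structures?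

Unless the sentence names something else, read every energy as electronic energy at B3LYP-D3(BJ)/def2-SVP in the gas phase and every barrier as measured from the separated molecules.

On the optimised structures, the step has an 8.3 kcal/mol barrier at B3LYP-D3(BJ)/def2-SVP in the gas phase, in electronic energy, above the separated molecules. Between its two sides lies a reaction energy of -42.0 kcal/mol at B3LYP-D3(BJ)/def2-SVP in the gas phase, in electronic energy, between the separate, relaxed molecules of the two sides.

Now we exchange one basis set for another, with the functional kept. The single point on the same structures brings a 7.9 kcal/mol barrier at B3LYP-D3(BJ)/6-31G(d)//B3LYP-D3(BJ)/def2-SVP in the gas phase, in electronic energy, above the separated molecules. For the two sides, this single point has a reaction energy of -41.8 kcal/mol at B3LYP-D3(BJ)/6-31G(d)//B3LYP-D3(BJ)/def2-SVP in the gas phase, in electronic energy, between the separate, relaxed molecules of the two sides. With B3LYP-D3(BJ)/def2-SVP as the reference, B3LYP-D3(BJ)/6-31G(d)//B3LYP-D3(BJ)/def2-SVP moves the barrier, counted from the separated molecules, by no more than 0.4 kcal/mol, in electronic energy in the gas phase: the two values count as about the same.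

The remaining level differs from the geometry's own in both functional and basis set. Its single point gives the step a 17.6 kcal/mol barrier at ωB97M-V/def2-TZVP//B3LYP-D3(BJ)/def2-SVP in the gas phase, in electronic energy, above the separated molecules. For the two sides it has a reaction energy of -42.4 kcal/mol at ωB97M-V/def2-TZVP//B3LYP-D3(BJ)/def2-SVP in the gas phase, in electronic energy, between the separate, relaxed molecules of the two sides. With B3LYP-D3(BJ)/def2-SVP as the reference, ωB97M-V/def2-TZVP//B3LYP-D3(BJ)/def2-SVP gives a barrier, counted from the separated molecules, that is 9.3 kcal/mol higher, in electronic energy in the gas phase.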